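Two alkyl groups flank the reacting atoms in the structures as drawn: `CCC[C:6]([N-:3][N+:7]#[C:2]C)=[O:8]>>CCC[c:6]1[n:3][n:7][c:2](C)[o:8]1`. The step drawn here, read from left to right, is a ring closure of an N-acyl nitrile imine to a 1,3,4-oxadiazole.

In the reactant, `C[C:2]#[N+:7][N-:3][C:6](=[O:8])CCC`, a propyl chain sits on C6 and a methyl group sits on C2. C6 is a carbonyl carbon, with a double bond to O8 and a single bond to N3. N3 bears a formal negative charge and has two neighbours, C6 and N7. N7 bears a formal positive charge and is joined to C2 by a triple bond. The drawing thus holds one open chain of five atoms, O8, C6, N3, N7 and C2, with the carbonyl oxygen at one end and the methyl-bearing carbon at the other. The two formal charges stand on adjacent nitrogens, and the molecule as a whole is neutral. One molecule stands on each side of the arrow, and no atom enters or leaves: reactant and product are isomers.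

One bond forms as drawn: C2-O8 joins the two ends of the chain. C6-O8 drops to a single bond. N3-C6 rises to a double bond. C2-N7 drops from a triple to a double bond. No bond breaks outright, and each of these three existing bonds keeps its two atoms and changes its order. The propyl chain and the methyl group stay attached where they were, and no bond within either group changes.

The product, `CCC[c:6]1[n:3][n:7][c:2](C)[o:8]1`, has a new five-membered ring, closed through O8, which now bears both C2 and C6, and it carries no formal charges.

Both barriers count from the reactant at its lowest located minimum, at B3LYP-D3(BJ)/def2-SVP, with geometries and harmonic frequencies of that level, as an ideal gas at 298.15 K and 1 atm; in this class one molecule passes through the saddle point. From electronic to Gibbs free energy a barrier adds three changes: zero-point energy, thermal enthalpy, and entropy times minus the temperature. This reaction's barrier: 7.2 kcal/mol in electronic energy, 7.8 kcal/mol in free energy; the correction is +0.6 kcal/mol. By itself the entropy term is +1.6 kcal/mol: on one molecule's way to the saddle point, translation and nearly all rotation stay as they were. In the 97 reactions counted for this class the median correction is +0.8 kcal/mol, four in five from +0.4 kcal/mol to +1.4 kcal/mol; here it lies inside that range. What to try on a further reaction of the class: add 0.8 kcal/mol, allow a margin of 0.6 kcal/mol; at least four cases in five stayed inside that. This reaction's own sum, 8.0 kcal/mol, misses the computed 7.8 kcal/mol by 0.2 kcal/mol: inside the margin.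

How often such an estimate holds was counted on some computed cases of the class; for further cases it may hold less often.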